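The question is which bonds change in `O=[C:8]1[CH2:3][CH:7]=[C:5](c2ncco2)[C@H:6](c2ccccc2)[O:1]1>>O=[C:8]=[O:1].c1ccc(/[CH:6]=[C:5](\c2ncco2)[CH:7]=[CH2:3])cc1`, what two calculations on one set of geometries give for its barrier, and what to allow for on a next step of its class. The bonds that have to break are C3-C8 and C6-O1, and no bond has to be made between atoms that are unbonded in the reactant. Four further bonds change between atoms already joined: C3-C7 rises to a double bond, C5-C6 rises to a double bond, O1-C8 rises to a double bond, and C7-C5 drops to a single bond. As drawn, from left to right, this step is a retro-hetero-Diels-Alder loss of carbon dioxide from a 3,6-dihydro-2-pyranone to a diene. The reactant is a cyclic ester whose six-membered ring is made up of O1, C8, C3, C7, C5 and C6. C8 is the carbonyl carbon: it bears the exocyclic oxygen and is joined to the ring oxygen O1 and to C3. C3 is a methylene carbon linking C8 to C7. C7 bears one hydrogen and is doubly bonded to C5. C5 carries an oxazole ring, attached through the carbon that lies between that ring's nitrogen and oxygen. C6 is a stereocentre as drawn, bearing one hydrogen and a phenyl ring, and is joined to C5 and O1. Neither the oxazole ring nor the phenyl ring holds a bond that changes. New on the product side are carbon dioxide, in which C8 bears two doubly bonded oxygens, O1 among them, and the open-chain diene `[CH2:3]=[CH:7]/[C:5](=[CH:6]/c1ccccc1)c1ncco1`, in which C3 is a terminal methylene, C7 bears one hydrogen, C5 bears the oxazole ring, and C6 bears the phenyl ring and one hydrogen. Barriers from the reactant at its lowest located minimum, in electronic energy, in the gas phase, on geometries optimised at B3LYP-D3(BJ)/def2-SVP. At M06-2X/def2-TZVP this step's barrier is 44.3 kcal/mol, at ωB97M-V/def2-TZVP 42.9 kcal/mol: a move by -1.4 kcal/mol. Its class, 476 steps computed alike, has a median of -1.4 kcal/mol for that change, with eight of ten from -1.8 kcal/mol to -0.9 kcal/mol: this step lies inside that span. In eight of ten or more of these steps the class's median, added to the barrier at M06-2X/def2-TZVP, gave the barrier at ωB97M-V/def2-TZVP to within 0.5 kcal/mol: on a next step of the class computed alike allow for that much. Held against this step: the sum, 42.9 kcal/mol, lies 0.0 kcal/mol from the barrier at ωB97M-V/def2-TZVP, 42.9 kcal/mol: inside the allowance.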